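`C/[N+:4]([CH2-:9])=[CH:1]/c1ccc(F)cc1.CC(=O)[C:7]#[CH:6]`

A para-fluorophenyl ring on C1, a methyl group on N4 and an acetyl group on C7 are the groups at the reacting atoms of `C/[N+:4]([CH2-:9])=[CH:1]/c1ccc(F)cc1.CC(=O)[C:7]#[CH:6]>>CC(=O)[C:7]1=[CH:6][C@H:1](c2ccc(F)cc2)[N:4](C)[CH2:9]1`. As drawn, from left to right, this step is a 1,3-dipolar cycloaddition of an azomethine ylide to an alkyne. The left-hand molecule has a chain of three reacting atoms, C1, N4 and C9. C1 bears one hydrogen besides its ring and is joined to N4 by a double bond. N4 carries a formal positive charge, and C9, a methylene end, carries a formal negative charge. The second molecule is a terminal alkyne: C6 bears one hydrogen, and C7 is bonded directly to the carbonyl carbon of the acetyl group. The product is one neutral molecule with a ring of five atoms, made up of C1, N4, C9, C7 and C6. Two bonds are new: C1-C6 forms between the aryl-bearing carbon and the alkyne's hydrogen-bearing carbon, and C9-C7 forms between the methylene end and the acetyl-bearing carbon. C1-N4 drops to a single bond. C6-C7, drawn triple in the alkyne, is drawn double in the ring. No pair of atoms bonded on the left-hand side is separated on the right. In the ring, the acetyl group stands on the carbon next to the methylene group, and the lone vinylic hydrogen stands on the carbon next to C1. C1 now carries four different substituents and is drawn as a stereocentre of one defined configuration.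
One set of geometries, optimised at B3LYP-D3(BJ)/def2-SVP, serves both levels; the comparison is of electronic energies in the gas phase; each reaction energy is taken between the separate, relaxed molecules of the two sides. For this step the calculation gives a reaction energy of -87.3 kcal/mol at B3LYP-D3(BJ)/def2-SVP and of -91.4 kcal/mol at ωB97M-V/def2-TZVP: a shift of -4.1 kcal/mol. Over 482 counted steps of this class, the median shift is -3.8 kcal/mol, with eight of ten between -5.5 kcal/mol and -1.4 kcal/mol; this step is among those counted and lies inside that span. For a further step in this class, the reaction energy at ωB97M-V/def2-TZVP is estimated as the one at B3LYP-D3(BJ)/def2-SVP less 3.8 kcal/mol; the margin is 2.4 kcal/mol, that span's farthest reach from its median; it is the shift's spread that the margin measures: how near either level comes to the true value is another matter. For this step the rule yields -87.3 kcal/mol less 3.8 kcal/mol, that is -91.1 kcal/mol, where ωB97M-V/def2-TZVP gives -91.4 kcal/mol, 0.3 kcal/mol away, inside the margin.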